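Seeing `[cH:5]1[c:1](ccc([c:3]1[N+](=O)[O-])O)/C=C(/Sc1ccccc1Br)C(c1ccc(Br)cc1)=O.[CH3:2]>>[C@H:5]1([CH3:2])[C:1](/C=C(\C(=O)c2ccc(cc2)Br)Sc2c(Br)cccc2)C=CC(O)=[C:3]1[N+]([O-])=O`, the forecaster reasoned that giving up the aromatic ring would set the basic barrier.

As drawn, the step is an attack of a small carbon radical on a ring carbon of a six-membered aromatic ring.

Reading the drawing: C5 carries a hydrogen and sits in the ring between C1, which bears the alkenyl chain, and C3, which bears the nitro group. The methyl carbon is C2, and the one bond drawn as new is C5-C2. In the product C5 is a saturated ring carbon bearing the methyl group. C1-C5 and C3-C5 each drop to a single bond.

Back to the forecaster's reasoning. The forecaster expected the new carbon-carbon bond to repay much of the aromatic loss. That repayment should make the transition state an early one. The forecaster pictured spin landing on C1, on C3 and on the ring carbon para to C5. From C1 the spin should spread into the alkene and reach the carbon bearing both the sulfur and the aroyl carbonyl. The forecaster judged that carbon a very good radical site. At C3 the nitro group should share the spin. The forecaster argued that the slightly nucleophilic methyl radical would also get polar help from the nitro-bearing ring. The opposing effect of the hydroxyl group was thought to be small. The forecaster reasoned from plain benzene and expected these effects to bring the barrier down from the benzene value. A lowered barrier and an early transition state should go with a long forming bond at C5-C2, slightly longer than for benzene.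

Now for the calculation.

Numbers mean gas-phase electronic energy, measured from the isolated molecules.

A neural network potential named OrbMol v2 produced both geometries and energies.

In the calculation this step has a barrier of 4.7 kcal/mol. The blind forecast of 6.5 kcal/mol for the barrier lay 1.8 kcal/mol too high. The path was followed from a single starting conformer.

Next comes a reaction energy that comes to -26.1 kcal/mol between the isolated, relaxed molecules of the two sides.

On to the geometry, ring bonds at C5 to begin with. The reactant picture shows C1-C5 of length 1.38 Å at the reactant end and C3-C5 measuring 1.39 Å at the reactant end. The saddle point shows a C1-C5 distance of 1.40 Å at the saddle and C3-C5 measuring 1.41 Å at the saddle point. The product picture shows C1-C5 measuring 1.51 Å at the path's product end and C3-C5 measuring 1.50 Å at the end of the path.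

Last, the new bond. The product picture has C5-C2 of length 1.55 Å in the path's last minimum, and the saddle point has C5-C2 measuring 2.28 Å at the saddle point. The guess of 2.31 Å for C5-C2 ended up 0.03 Å too long. The potential was built to copy ωB97M-V with def2-TZVPD. A fit to DFT on steps of this kind raised the energy of the separated reactants by four tenths of a kcal/mol.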